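Student: In `C[N+:3]([C-:5](c1ccc(Cl)cc1)[CH:4]=[CH2:8])=[CH2:1]>>C[N:3]1[C:5](c2ccc(Cl)cc2)=[CH:4][CH2:8][CH2:1]1`, which bonds change, and how high is the way over?

Tutor: Start with the bonds that have to be made and broken. C1-C8 forms. That is the new bond drawn, and no bond is drawn as breaking. N3-C1 drops to a single bond. C4-C8 drops to a single bond as well. C5-C4 rises to a double bond.

Now read the left-hand structure atom by atom. N3 carries a methyl group, a formal positive charge and a double bond to C1. C5, bonded to N3, carries a formal negative charge and the chlorophenyl group. C4 joins C5 to C8, and C4 and C8 share a double bond. Read in order, the chain on the left runs C1, N3, C5, C4, C8. C1 and C8 are the methylene ends of that open chain, so the chain can close on itself. On the right-hand side the formal charges are gone, and N3 still carries its methyl group. The molecule there holds a five-membered ring. Going round it from the nitrogen, one meets N3, C5, C4, C8 and C1. The chlorophenyl group stays on C5, which now shares its double bond with C4.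

As drawn, from left to right, this step is a 1,5-electrocyclisation of a C-vinyl azomethine ylide.

Before we walk along the path, a word on what the numbers mean. What follows is electronic energy at B3LYP-D3(BJ)/def2-SVP in the gas phase wherever nothing else is named, with each barrier counted from the minimum at the reactant end of the path. Also, by bond order is meant the Wiberg bond order in the IAO basis, by charge the IAO charge. The path runs in one stage.

Now take the climb from the reactant end, with C1 and C8 as the atoms to keep in view. Where does the transition state lie? The transition state lies at 30% of the stretch of the path in which the bonds change. Judged by how far the bond change has come at the transition state, 30% (under 40% early, over 60% late), the transition state is early; the per cent of the stretch says where it lies on the way, which is another measure. How high does it stand? The climb comes to a barrier of 8.2 kcal/mol in electronic energy above the minimum at the reactant end of the path at B3LYP-D3(BJ)/def2-SVP in the gas phase. Beside it stands a barrier of 7.1 kcal/mol in electronic energy above the minimum at the reactant end of the path at ωB97M-V/def2-TZVP//B3LYP-D3(BJ)/def2-SVP in the gas phase.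

Where along the stretch has C1-C8 made up half of its change? C1-C8 reaches half of its change at 45% of the stretch of the path in which the bonds change. And what do C1 and C8 show beyond that place? 52% into the stretch of the path in which the bonds change, the electronic energy at B3LYP-D3(BJ)/def2-SVP in the gas phase stands at 3.6 kcal/mol above the minimum at the reactant end of the path; C1-C8 is 2.23 Å long (bond order 0.66). Stay with C1 and C8 for one more point on the path. 100% into that stretch the energy stands at -31.2 kcal/mol; C1-C8 is 1.71 Å long (bond order 0.96). At 100% of that stretch the path is not yet at its end: the energy there lies 9.8 kcal/mol above the minimum at the product end of the path. The calculation gives a reaction energy in electronic energy between the minima at the two ends of the path at B3LYP-D3(BJ)/def2-SVP in the gas phase that comes to -41.0 kcal/mol.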